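What can I read off this step from its structures alone, atom by atom?

Look at the groups on the reacting atoms in the drawing: `CC(C)(C)[C:4]([C-:1](C#N)[N+:3](C)=[CH2:8])=[O:5]>>CC(C)(C)[C:4]1=[C:1](C#N)[N:3](C)[CH2:8][O:5]1`

The step drawn here, read from left to right, is a ring closure of an acyl azomethine ylide to a 4-oxazoline.

Take the left side patiently, one atom at a time. It is a single open-chain molecule. C1 bears the cyano group and a formal negative charge. N3 bears a methyl group and a formal positive charge, and it is joined by a double bond to C8, a methylene end with two hydrogens. Next to C1 stands the carbonyl carbon C4, which carries the tert-butyl group and is double-bonded to O5. The reacting atoms form a chain in the order O5, C4, C1, N3, C8, and its two ends, O5 and C8, have no bond between them.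

The right side is again a single molecule, now with a five-membered ring that holds one nitrogen and one oxygen, and it has no formal charges. The new bond is C8-O5, and it closes the ring. No pair of atoms loses its bond altogether; what goes are two double bonds. N3-C8 drops to a single bond. C4-O5 drops to a single bond as well. C1-C4 rises to a double bond, and this double bond lies inside the ring.

Throughout this class one molecule becomes another; the two reaction energies told here are taken between the reactant and the product, each at its lowest located minimum, as the product side's energy less the reactant side's; everything here is at B3LYP-D3(BJ)/def2-SVP in the gas phase, the geometries and harmonic frequencies too; free energies are for ideal gases at 298.15 K, each species at 1 atm; the entropy term of a correction is minus that temperature times the change of entropy, so a loss of entropy gives it a plus sign.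

This step's reaction energy: -4.5 kcal/mol in electronic energy, -3.5 kcal/mol in free energy; the correction is +1.0 kcal/mol.

The entropy term alone comes to +0.4 kcal/mol: as many molecules leave as entered, and what changes is mostly vibration; zero-point energy and thermal enthalpy make up the other +0.6 kcal/mol of the correction.

Across all classes, over 17,607 computed steps in which one molecule becomes another (none larger than 26 non-hydrogen atoms), +0.1 kcal/mol is the median correction, and from -1.6 kcal/mol to +3.1 kcal/mol lie four in five; so the rule by the count of molecules reads, for a step of no known class: its electronic reaction energy unchanged, with 3.0 kcal/mol as the margin.

Counting this class alone, 55 steps give a median correction of +1.3 kcal/mol, four in five between +0.8 kcal/mol and +1.8 kcal/mol; the step told here stands inside that range.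

The class's rule gives a further step's reaction energy in free energy as its electronic reaction energy plus 1.3 kcal/mol, and its margin is 0.5 kcal/mol, that range's farthest reach from its median, which covers at least four in five of the counted steps; both margins are on the correction between the two kinds of energy, neither on the level's own error.

Here the rule by the count of molecules leaves -4.5 kcal/mol as it stands, and the calculation gives -3.5 kcal/mol: a gap of 1.0 kcal/mol, inside that rule's margin of 3.0 kcal/mol.

The class's rule on this step: -4.5 kcal/mol plus 1.3 kcal/mol gives -3.2 kcal/mol, which lies 0.3 kcal/mol from the computed -3.5 kcal/mol, inside the class's margin of 0.5 kcal/mol; of the two the class's rule lands nearer.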